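`[CH:5]#[N+:2][S-:1].C[C:4](C)=[CH:7]C=O>>C[C:4]1(C)[S:1][N:2]=[CH:5][C@H:7]1C=O`

`C[C:5]#[N+:2][S-:1].C[C:4](C)=[CH:7]C=O>>C[C:5]1=[N:2][S:1][C:4](C)(C)[C@H:7]1C=O`

Read from left to right, both reactions drawn here are of one class: each is a 1,3-dipolar cycloaddition of a nitrile sulfide to an alkene.

Both reactions use the same alkene, an unsaturated aldehyde. Its double bond joins C4, which carries two methyl groups, to C7, which carries one hydrogen and the aldehyde group. The partner in each case is a nitrile sulfide, a chain of three atoms: C5 is triple-bonded to N2, and N2 is bonded to S1, with a positive formal charge on N2 and a negative formal charge on S1.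

In the hydrogen member and the methyl member alike, two new bonds form: C5-C7 and S1-C4. C7-C4 drops to a single bond. C5-N2 is drawn triple in the nitrile sulfide and double in the product.

The one group that is changed sits on C5: a hydrogen in the hydrogen member, a methyl group in the methyl member. C5 is a reacting atom, and it gains a bond to C7, so the changed group stands directly on an atom that gains a bond.

Each product is a neutral five-membered ring of one sulfur, one nitrogen and three carbons. The ring runs S1, N2, C5, C7, C4 and back to S1, with the aldehyde group on C7 and both methyl groups on C4.

No structure is optimised anew for either level: the geometries are those of B3LYP-D3(BJ)/def2-SVP; every barrier below is an electronic energy in the gas phase; for either member a barrier is the height above the separated molecules; at 1.0 kcal/mol or less a gap counts as too close to call.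

At B3LYP-D3(BJ)/def2-SVP one finds a barrier of 4.7 kcal/mol for the hydrogen member and of 2.8 kcal/mol for the methyl member; the gap is 1.9 kcal/mol, and the lower barrier is the methyl member's.

At B3LYP-D3(BJ)/def2-TZVP the barrier is 5.7 kcal/mol for the hydrogen member and 4.8 kcal/mol for the methyl member, a gap of 0.9 kcal/mol: too close to call.

Going from B3LYP-D3(BJ)/def2-SVP to B3LYP-D3(BJ)/def2-TZVP, the barrier of the hydrogen member moves by +1.0 kcal/mol, that of the methyl member by +2.0 kcal/mol; with its sign, as the methyl member's barrier less the hydrogen member's, the gap reads -1.9 kcal/mol and then -0.9 kcal/mol: a move of 1.0 kcal/mol.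

Taking the counted pairs of the class together, 522 pairs of 364 reactions, a barrier's move has a median size of 2.7 kcal/mol, a gap's move one of 0.4 kcal/mol, and eight of ten gaps move by no more than 0.8 kcal/mol; where the gap is called at B3LYP-D3(BJ)/def2-SVP, in 284 pairs, the order holds at B3LYP-D3(BJ)/def2-TZVP in 254, turns in none and is too close to call in 30; the count takes in this pair too.

For a further pair of this class, the gap at B3LYP-D3(BJ)/def2-SVP carries over to B3LYP-D3(BJ)/def2-TZVP as it is, within 0.8 kcal/mol in eight cases of ten; a barrier by itself moves by 2.7 kcal/mol in the median, at least twice as far as a gap (0.4 kcal/mol); what is counted is what the change of level does to a pair's gap, not the error of either level.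

For this pair the gap's move is 1.0 kcal/mol: beyond the 0.8 kcal/mol that covers eight cases of ten; the pair's order, called at B3LYP-D3(BJ)/def2-SVP, comes too close to call at B3LYP-D3(BJ)/def2-TZVP.

How often such an estimate holds was counted on some computed cases of the class; for further cases it may hold less often.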